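Question: what does the step `CO[c:1]1o[cH:6][cH:5][cH:3]1.CCC(=O)/[CH:8]=[CH:7]\C>>CCC(=O)[C@H:8]1[C@:1]2(OC)O[C@@H:6]([CH:5]=[CH:3]2)[C@H:7]1C` look like, from the bonds that change to the energy it costs?

C1 carries the methoxy group and is bonded to the ring oxygen; C6, the other carbon on that oxygen, carries a hydrogen. On the open chain, C8 carries the propanoyl group and C7 carries a methyl group. Partner A is `CO[c:1]1[cH:3][cH:5][cH:6]o1`, which bears C1, C3, C5 and C6, and partner B is `C/[CH:7]=[CH:8]\C(=O)CC`, which bears C7 and C8. As drawn, from left to right, this step is a Diels-Alder reaction.

Comparing the two sides of the reaction, two bonds form: C1-C8 and C6-C7. The ring oxygen ends up as a bridge between C1 and C6, and a new ring of six carbons appears: C1, C8, C7, C6, C5 and C3. C3-C5 rises to a double bond, C1-C3 and C5-C6 drop to single bonds, and C8-C7 drops to a single bond. C1 and C6 carry different groups, and so do C8 and C7. Three questions are therefore open. Do the two new bonds grow at one pace? If they do not, which has come further at the transition state? And which partner gives electrons to the other?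

The transition state is endo, with the propanoyl carbonyl group s-cis to the C8-C7 double bond, and its reacting atoms form a ring of six atoms. The optimised structure has lengths of 2.64 Å for C1-C8 and 1.88 Å for C6-C7 at the transition state, and a single imaginary frequency of 403i cm-1. In the motion across the saddle point, C6-C7 makes up 90% of the stretching of the two forming bonds in the imaginary mode. For the extent of bonding, the bond orders are of Wiberg's kind, in the IAO basis and the charges are IAO charges, at B3LYP-D3(BJ)/def2-SVP. By that count, the same structure has C1-C8 with a bond order of 0.16 at the transition state and C6-C7 with a bond order of 0.57. On the question of pace, C1-C8 has covered 18% of the way to its product bond order, and C6-C7 has covered 60% of the way to its product bond order. Along the path C1-C8 lags behind C6-C7. In the ring of partner A, the calculation has C3-C5 with a bond order of 1.52 at the transition state, C1-C3 with a bond order of 1.29 and C5-C6 with a bond order of 1.25. The transition state is early, and the path runs in one stage.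

Now the direction of electron flow. Among the frontier orbitals, the gap from the HOMO of partner A to the LUMO of partner B at B3LYP-D3(BJ)/def2-SVP, 4.0 eV, is smaller than the gap from the HOMO of partner B to the LUMO of partner A at B3LYP-D3(BJ)/def2-SVP, 7.3 eV. In the charges, partner A has given up 0.28 e of charge at the transition state.

How high is the climb, and where does the step end? Energies are given in electronic energy at PBE0-D3(BJ)/def2-SVP//B3LYP-D3(BJ)/def2-SVP in the gas phase and a barrier is counted from the separated molecules, unless something else is named. The calculation gives a barrier of 7.9 kcal/mol above the separated molecules, in electronic energy at PBE0-D3(BJ)/def2-SVP//B3LYP-D3(BJ)/def2-SVP in the gas phase. The step ends with a -19.4 kcal/mol reaction energy between the separate, relaxed molecules of the two sides, in electronic energy at PBE0-D3(BJ)/def2-SVP//B3LYP-D3(BJ)/def2-SVP in the gas phase. On the same geometries the more reliable ωB97M-V/def2-TZVP gives this step a barrier of 15.4 kcal/mol.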